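Start with what is drawn: `Br[c:6]1o[cH:3][cH:9][cH:4]1.Fc1cccc([CH:5]=[O:7])c1>>Fc1cccc([C@H:5]2[C@@H:3]3O[C@@:6](Br)([CH:4]=[CH:9]3)[O:7]2)c1`. On the left, C6 carries the bromine and C3 a hydrogen, and both sit next to the ring oxygen of the five-membered ring. C5 is the aldehyde carbon, double-bonded to O7 and attached to a benzene ring with a fluorine meta to it. On the right, the old ring oxygen bridges C3 and C6, and C6 carries bromine and two oxygens. C3-C5 and C6-O7 form, and C5-O7 drops to a single bond. C9-C4 rises to a double bond, while C3-C9 and C4-C6 drop to single bonds.

The step drawn here, read from left to right, is a hetero-Diels-Alder reaction of a diene with a heterodienophile.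

The forecaster reasoned that the five-membered ring would have to give up its aromatic character. The forecaster argued that a carbonyl would be a poor partner, because the new carbon-oxygen single bond would recover only part of the strong double bond. The forecaster thought that the aldehyde would also lose conjugation with its fluorinated ring. Against all that, it expected stabilisation at C6 from the two oxygens and the bromine. The forecaster concluded that the product should lie below the separated molecules. For the barrier, it reasoned that the aldehyde would lack a strong activating group and that the bromine should mildly deactivate the diene.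

One convention for these notes: unless the sentence names something else, read every energy as electronic energy at ωB97M-V/def2-TZVP on geometries from B3LYP-D3(BJ)/def2-SVP in the gas phase and every barrier as measured from the separated molecules. The calculation finds a barrier that comes to 24.3 kcal/mol above the separated molecules, in electronic energy at ωB97M-V/def2-TZVP//B3LYP-D3(BJ)/def2-SVP in the gas phase. The blind forecast of 29.0 kcal/mol for the barrier in electronic energy above the separated molecules at ωB97M-V/def2-TZVP//B3LYP-D3(BJ)/def2-SVP in the gas phase lies 4.7 kcal/mol over the calculated value.

Now the kind of energy, on the same saddle point. Zero-point energy is the vibrational energy a molecule keeps even in its lowest vibrational state. With that term in place, the step has a barrier that comes to 25.4 kcal/mol above the separated molecules, in electronic energy with zero-point energy at ωB97M-V/def2-TZVP//B3LYP-D3(BJ)/def2-SVP in the gas phase. Enthalpy comes next, with a barrier that comes to 24.7 kcal/mol above the separated molecules, in enthalpy at ωB97M-V/def2-TZVP//B3LYP-D3(BJ)/def2-SVP in the gas phase. Free energy brings a barrier that comes to 38.8 kcal/mol above the separated molecules, in free energy (harmonic, 1 atm) at ωB97M-V/def2-TZVP//B3LYP-D3(BJ)/def2-SVP in the gas phase. The treatment of the low modes brings a barrier that comes to 39.8 kcal/mol above the separated molecules, in free energy (low modes after Grimme, 1 atm) at ωB97M-V/def2-TZVP//B3LYP-D3(BJ)/def2-SVP in the gas phase. The standard state comes in with a barrier that comes to 36.9 kcal/mol above the separated molecules, in free energy (harmonic, 1 M) at ωB97M-V/def2-TZVP//B3LYP-D3(BJ)/def2-SVP in the gas phase. Its low-mode partner is a barrier that comes to 37.9 kcal/mol above the separated molecules, in free energy (low modes after Grimme, 1 M) at ωB97M-V/def2-TZVP//B3LYP-D3(BJ)/def2-SVP in the gas phase.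

Back to bare electronic energy, with the level of theory as the next thing to vary. On the geometries optimised at B3LYP-D3(BJ)/def2-SVP, the saddle point's and those of the minima on both sides, the barrier in electronic energy above the separated molecules in the gas phase comes to 24.2 kcal/mol at B3LYP-D3(BJ)/def2-SVP, 30.8 kcal/mol at B3LYP/6-31G(d), 26.2 kcal/mol at M06-2X/def2-TZVP, 22.0 kcal/mol at PBE0-D3(BJ)/def2-TZVP and 24.3 kcal/mol at ωB97M-V/def2-TZVP. Each of the other three can be compared with the level of the geometries. The first comparison: set against B3LYP-D3(BJ)/def2-SVP, B3LYP/6-31G(d)//B3LYP-D3(BJ)/def2-SVP raises the barrier, counted from the separated molecules, by 6.6 kcal/mol; both barriers are in electronic energy in the gas phase. Then, set against B3LYP-D3(BJ)/def2-SVP, M06-2X/def2-TZVP//B3LYP-D3(BJ)/def2-SVP raises the barrier, counted from the separated molecules, by 2.0 kcal/mol; both barriers are in electronic energy in the gas phase. Finally, set against B3LYP-D3(BJ)/def2-SVP, PBE0-D3(BJ)/def2-TZVP//B3LYP-D3(BJ)/def2-SVP lowers the barrier, counted from the separated molecules, by 2.2 kcal/mol; both barriers are in electronic energy in the gas phase.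

Where does the step lead? The two sides differ by a 1.9 kcal/mol reaction energy between the separate, relaxed molecules of the two sides, in electronic energy at ωB97M-V/def2-TZVP//B3LYP-D3(BJ)/def2-SVP in the gas phase. The blind forecast of -5.0 kcal/mol for the reaction energy in electronic energy between the separate, relaxed molecules of the two sides at ωB97M-V/def2-TZVP//B3LYP-D3(BJ)/def2-SVP in the gas phase lies 6.9 kcal/mol under the calculated value. The path has an 8.1 kcal/mol reaction energy between the minima at the two ends of the path, in electronic energy at ωB97M-V/def2-TZVP//B3LYP-D3(BJ)/def2-SVP in the gas phase. The same path also shows a 16.1 kcal/mol reaction energy between the minima at the two ends of the path, in electronic energy at B3LYP-D3(BJ)/def2-SVP in the gas phase.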